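A: Start with what the forecaster could see: the open chain `C[C:8](C)=[CH:9][CH:5]=[C:4]=[N:1]N`, the ring `C[C:8]1(C)[N+:1](N)=[C-:4][CH:5]=[CH:9]1`, the list of bonds that change, and the question asked. It saw nothing of the calculation's results.

B: And what do the drawings alone say?

A: One new bond, C8-N1, forms, and nothing breaks. C8 carries two methyl groups, N1 carries an amino group, and the reacting atoms make a ring of five. The product is drawn with a positive formal charge on N1 and a negative one on C4.

B: How did the forecaster get from there to a barrier?

A: The forecaster reasoned that the nitrogen lone pair and the two carbon-carbon double bonds would reorganize as a pericyclic-type closure. It thought the amino group should ease the cost of the charge separation. It also expected rotation and rehybridization at the cumulene carbon to be needed, and on those two considerations it guessed its barrier.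

B: And the position of the transition state?

A: The forecaster judged that a charge-separated product would make the step close to thermoneutral or mildly uphill. The saddle point should then lie midway along the path, with the forming bond expected to be still stretched.

B: Then geometry first. Where does the new bond stand?

A: The calculation gives a C8-N1 distance of 2.19 Å at the transition state, against a C8-N1 distance of 1.49 Å at the product end of the path. On that length, the blind forecast of 2.15 Å for C8-N1 at the transition state was 0.04 Å too short, which counts as a hit.

B: A distance is one gauge of progress. What do the bond orders add?

A: A convention before them: charges are IAO charges and bond orders are Wiberg bond orders in the IAO basis, at B3LYP-D3(BJ)/def2-SVP. The calculation then gives a C8-N1 bond order of 0.33 at the transition state, and C8-N1 stands at 35% of its change in bond order.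

B: And the chain around it?

A: Along the chain the calculation finds a C8-C9 bond order of 1.30, a C9-C5 bond order of 1.55 and a C5-C4 bond order of 1.33. The cumulene end shows an N1-C4 bond order of 1.74.

B: Does any charge move between the two ends that join?

A: The calculation puts -0.14 e on N1 at the reactant end of the path and -0.07 e on N1 at the transition state. For the carbon partner it gives 0.03 e on C8 at the reactant end of the path and 0.06 e on C8 at the transition state.

B: Is there anything in between, an intermediate?

A: As the calculation has it, the path runs in one stage, and the saddle point has a single imaginary frequency of 293i cm-1.

B: So where on the path does that saddle point sit?

A: On the position, the blind forecast that the transition state would be central does not hold: the transition state is early.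

B: Now the energies. What is the convention?

A: For all of them, what follows is electronic energy at M06-2X/def2-TZVP on geometries from B3LYP-D3(BJ)/def2-SVP in the gas phase wherever nothing else is named, with each barrier counted from the minimum at the reactant end of the path. The calculation gives a reaction energy in electronic energy between the minima at the two ends of the path at M06-2X/def2-TZVP//B3LYP-D3(BJ)/def2-SVP in the gas phase that comes to 9.3 kcal/mol.

B: And the height of the climb?

A: The calculation gives a barrier of 42.3 kcal/mol in electronic energy above the minimum at the reactant end of the path at M06-2X/def2-TZVP//B3LYP-D3(BJ)/def2-SVP in the gas phase. On the barrier, the blind forecast of 22.0 kcal/mol for the barrier in electronic energy above the minimum at the reactant end of the path at M06-2X/def2-TZVP//B3LYP-D3(BJ)/def2-SVP in the gas phase was 20.3 kcal/mol too low.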